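`C[C:9](C)([CH:2]=O)[CH2:6][C:3]#N`

What does this step do to its bonds, and what margin should I keep on the barrier of a further step of its sort?

Let us begin with the ring of four atoms in which the bonds change at the saddle point: C9, C2, C3 and C6, in the reaction `C[C:9](C)([CH:2]=O)[CH2:6][C:3]#N>>C[C:9](C)=[CH2:6].N#[C:3][CH:2]=O`. In this step a carbon-carbon bond forms, two carbon-carbon bonds break and a carbon-carbon single bond becomes a double bond; the steps of its class, steps that start from one molecule, taken from two public data sets and computed anew, all share this pattern of bonds between the same elements. The sorting looks at the changing bonds and at which of them share an atom, at nothing beyond in the molecule; the members hold up to 10 non-hydrogen atoms.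

The reactant `C[C:9](C)([CH:2]=O)[CH2:6][C:3]#N` is one open-chain molecule. Its centre is C9, a carbon with four carbon neighbours: two methyl groups, the aldehyde carbon C2 and the methylene carbon C6. C2 bears one hydrogen and a double bond to oxygen. C6 bears two hydrogens and the cyano carbon C3, which holds its nitrogen by a triple bond. As drawn, C2 and C3 share no bond. Now take the changes one at a time. The C9-C2 bond breaks, and the C6-C3 bond breaks. The new bond C2-C3 joins the aldehyde carbon to the cyano carbon. C9-C6 rises to a double bond, and that double bond is what is new in the alkene `C=C(C)C`. The second product is `N#[C:3][CH:2]=O`, where C2 now bears the cyano group.

Both barriers count from the minimum at the reactant end of the path, at B3LYP-D3(BJ)/def2-SVP in the gas phase, with geometries and harmonic frequencies of that level; in this class one molecule passes through the saddle point. Vibrations keep half a quantum each even at absolute zero: the zero-point energy; its change on the way to the saddle point goes into the barrier. -2.8 kcal/mol: that is the correction of this step, whose barrier is 83.4 kcal/mol in electronic energy and 80.6 kcal/mol with zero-point energy. In the 406 steps counted for this class the median correction is -2.8 kcal/mol, four in five from -3.8 kcal/mol to -2.0 kcal/mol; this step's correction lies inside that range. Taking 2.8 kcal/mol off the electronic barrier of each of these steps gave the one with zero-point energy to within 1.0 kcal/mol in at least four cases in five: the margin to keep. Applied here the rule yields 80.6 kcal/mol, the calculation 80.6 kcal/mol; that leaves 0.0 kcal/mol, which is inside the margin.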